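In the alkyne `[CH:2]#[C:5]COC`, the carbon C5 carries a methoxymethyl group and the terminal carbon C2 carries one hydrogen. In the sulfenic acid `C[S:8][OH:7]`, the sulfur S8 carries a methyl group and the oxygen O7, and O7 carries the hydrogen H7. With the reacting atoms labelled, the reaction as drawn is `COC[C:5]#[CH:2].C[S:8][OH:7]>>COC/[CH:5]=[CH:2]/[S@@:8](C)=[O:7]`.

The step drawn here, read from left to right, is a syn addition of a sulfenic acid to an alkyne over five centres, giving the vinyl sulfoxide.

Which bonds change between the named atoms? C2-S8 forms, joining the sulfur to the terminal alkyne carbon. C5-H7 forms, placing the hydrogen from the oxygen on the carbon that carries the methoxymethyl group. O7-H7 breaks.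

What is new in the product? C5 and C2 are joined by a double bond, and each of the two carbons bears one hydrogen. The sulfur bears a doubly bonded oxygen, which carries no hydrogen.

In this class two molecules meet at the saddle point; its barriers here are measured from the separated molecules, at B3LYP-D3(BJ)/def2-SVP, on that level's own geometries and harmonic frequencies, each gas ideal at 1 atm, 298.15 K. The Gibbs free energy of activation is the electronic barrier plus the changes in zero-point energy and thermal enthalpy, plus the entropy term, which is minus the temperature times the change in entropy. In free energy the barrier of this step reads 18.3 kcal/mol, in electronic energy 7.3 kcal/mol: they differ by the correction, +11.0 kcal/mol. +12.7 kcal/mol is the entropy term by itself: where two molecules moved and turned freely, one unit does so at the saddle point, and the rest has become vibration. +10.7 kcal/mol is the median correction over 338 of the class's steps, and +9.4 kcal/mol to +12.2 kcal/mol holds four in five of them; the step told here lies inside that range. Once 10.7 kcal/mol was added, the electronic barrier came within the margin, 1.5 kcal/mol, of the barrier in free energy in at least four of five counted steps; estimate a further step likewise. Here: 18.0 kcal/mol by the sum, 18.3 kcal/mol by the calculation: 0.3 kcal/mol apart, inside the margin.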